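Of the new carbon-carbon bonds in this step, which is the shorter one at the saddle point? The step as drawn: `CCC/C=C/[CH:1]=[CH:8]/C(=O)NC1[C@H]([C@@H]2O[C@@H]2[C@](C=1)(O)CCC(N)=O)O.[cH:3]1[cH:5][cH:6][cH:9]o1>>C(C/C=C/[C@H:1]1[C@@H:8]([C@@H:3]2O[C@H:9]1[CH:6]=[CH:5]2)C(NC1=C[C@](CCC(N)=O)(O)[C@H]2O[C@H]2[C@@H]1O)=O)C`. Read left to right, the step is a Diels-Alder reaction.

Begin with what the drawing gives. In the substrate the reacting double bond is C1-C8. C8 carries the amide carbonyl, and the amide nitrogen is attached to a ring bearing an epoxide, two hydroxyl groups and a side chain with a primary amide. C1 carries a further carbon-carbon double bond with a propyl group on its other carbon. In the furan, C9 and C3 are the ring carbons bonded to the oxygen. C9 is bonded to C6, C3 is bonded to C5, and C6-C5 is the single bond as drawn.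

C1-C9 forms and C8-C3 forms, and in the product the ring oxygen bridges C3 and C9. C1-C8 turns into a single bond, as do C9-C6 and C5-C3, and C6-C5 becomes a double bond.

C1 and C8 carry different groups. Do the new bonds have the same length at the saddle point? Which partner gives electrons to the other? How large is the barrier, and how do the two sides of the step compare? The origin of both energies and geometries is a neural network potential, OrbMol v2. The potential approximates ωB97M-V/def2-TZVPD. Energies and geometries both carry a correction from a small network trained on related steps at the potential's target DFT level.

Take the lengths first. C8-C3 at the transition state, 2.15 Å, is longer than C1-C9, 2.04 Å. The product has C1-C9 of length 1.56 Å at the path's end and C8-C3 measuring 1.57 Å at the end of the path.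

Wiberg bond orders and charges are those of GFN2-xTB. How far has each bond changed at the transition state? The new bonds carry a bond order of 0.40 for C1-C9 at the transition state and a bond order of 0.34 for C8-C3. The alkene of the substrate shows a bond order of 1.37 for C1-C8. Around the furan ring the saddle point has a bond order of 1.28 for C9-C6, a bond order of 1.57 for C6-C5 and a bond order of 1.30 for C5-C3.

Which way do the electrons go? The furan has given up electron density at the saddle point, and the substrate has taken up electron density at the saddle point.

Now the energy. The measure is gas-phase electronic energy, from the separated molecules. The price of this step is a 22.7 kcal/mol barrier. And the balance between the two sides? The calculation comes out with an energy change of -7.3 kcal/mol between the separate, relaxed molecules of the two sides. The barrier rests on one initial conformer. The carbonyl group on the alkene lies away from the diene (exo), and the other approach is not told here.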